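Let us write down the bonds to be made and broken in `FC(F)[CH2:1][OH:9].C[C:4](CCC#N)=[O:5]>>FC(F)[CH:1]=[O:9].C[C@H:4](CCC#N)[OH:5]`: H1-C4 forms, H9-O5 forms, H1-C1 breaks and O9-H9 breaks. C1-O9 rises to a double bond, and C4-O5 drops to a single bond. As drawn, from left to right, this step is an uncatalysed transfer of two hydrogens from an alcohol to a carbonyl group. On the left, C1 carries the difluoromethyl group and O9, while C4 carries a methyl group, O5 and a chain that ends in the cyano group. Hydrogen H1 has to travel from C1 to C4, and H9 from O9 to O5.

We have a saddle point for this, and the minima on both sides, all optimised at B3LYP-D3(BJ)/def2-SVP; every other level we look at today is a single point on those geometries. We put three questions on the board. How high is the saddle point? What separates the two sides in energy? And how far do these two numbers differ from one level to the next?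

One convention for the board: unless the sentence names something else, read every energy as electronic energy at B3LYP-D3(BJ)/def2-SVP in the gas phase and every barrier as measured from the separated molecules. We start from the level of the geometries, where the calculation has a barrier of 23.5 kcal/mol in electronic energy above the separated molecules at B3LYP-D3(BJ)/def2-SVP in the gas phase. Beside it we write a reaction energy of 11.5 kcal/mol in electronic energy between the separate, relaxed molecules of the two sides at B3LYP-D3(BJ)/def2-SVP in the gas phase. Now for the dispersion term. At B3LYP-D3(BJ)/def2-SVP, in electronic energy, the D3(BJ) dispersion term lowers the barrier, counted from the separated molecules, by 7.2 kcal/mol. Next on the board comes a barrier of 30.7 kcal/mol in electronic energy above the separated molecules at B3LYP/def2-SVP//B3LYP-D3(BJ)/def2-SVP in the gas phase. That single point also carries a reaction energy of 12.2 kcal/mol in electronic energy between the separate, relaxed molecules of the two sides at B3LYP/def2-SVP//B3LYP-D3(BJ)/def2-SVP in the gas phase.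

Now we take another basis set, and we write down a barrier of 34.0 kcal/mol in electronic energy above the separated molecules at B3LYP/6-31G(d)//B3LYP-D3(BJ)/def2-SVP in the gas phase. Its companion is a reaction energy of 12.6 kcal/mol in electronic energy between the separate, relaxed molecules of the two sides at B3LYP/6-31G(d)//B3LYP-D3(BJ)/def2-SVP in the gas phase. For the shift, going from B3LYP-D3(BJ)/def2-SVP to B3LYP/6-31G(d)//B3LYP-D3(BJ)/def2-SVP, in electronic energy in the gas phase, raises the barrier, counted from the separated molecules, by 10.5 kcal/mol. We keep that basis set and take another functional, which brings a barrier of 30.6 kcal/mol in electronic energy above the separated molecules at M06-2X/6-31G(d)//B3LYP-D3(BJ)/def2-SVP in the gas phase. The two sides stand at a reaction energy of 12.0 kcal/mol in electronic energy between the separate, relaxed molecules of the two sides at M06-2X/6-31G(d)//B3LYP-D3(BJ)/def2-SVP in the gas phase. Again the shift: going from B3LYP-D3(BJ)/def2-SVP to M06-2X/6-31G(d)//B3LYP-D3(BJ)/def2-SVP, in electronic energy in the gas phase, raises the barrier, counted from the separated molecules, by 7.1 kcal/mol.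

Two levels remain on our list, and the first gives a barrier of 28.0 kcal/mol in electronic energy above the separated molecules at PBE0-D3(BJ)/def2-TZVP//B3LYP-D3(BJ)/def2-SVP in the gas phase. With it goes a reaction energy of 11.9 kcal/mol in electronic energy between the separate, relaxed molecules of the two sides at PBE0-D3(BJ)/def2-TZVP//B3LYP-D3(BJ)/def2-SVP in the gas phase. We note the shift as well: going from B3LYP-D3(BJ)/def2-SVP to PBE0-D3(BJ)/def2-TZVP//B3LYP-D3(BJ)/def2-SVP, in electronic energy in the gas phase, raises the barrier, counted from the separated molecules, by 4.5 kcal/mol. The last entry is a barrier of 33.6 kcal/mol in electronic energy above the separated molecules at ωB97X-D/def2-TZVP//B3LYP-D3(BJ)/def2-SVP in the gas phase. The two sides there show a reaction energy of 11.2 kcal/mol in electronic energy between the separate, relaxed molecules of the two sides at ωB97X-D/def2-TZVP//B3LYP-D3(BJ)/def2-SVP in the gas phase. The shift closes the board: going from B3LYP-D3(BJ)/def2-SVP to ωB97X-D/def2-TZVP//B3LYP-D3(BJ)/def2-SVP, in electronic energy in the gas phase, raises the barrier, counted from the separated molecules, by 10.1 kcal/mol.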